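`CC[C:1]#[N+:9][CH2-:7].O=C(C(F)(F)F)[C:6]1=[CH:3]CCC1`

What does replacing the trifluoromethyl group on C6 by a trifluoroacetyl group do to the barrier and the transition state of this ring-forming step?

As drawn, C1 carries an ethyl group and is bonded to N9, and C7 is the methylene end on N9 of `[CH2-][N+]#CCC`. In the other partner, C6 and C3 are joined by the double bond of a five-membered ring. C3 carries one hydrogen. C6 carries the group that changes: a trifluoromethyl group in one member, and in the other a trifluoroacetyl group, a carbonyl joined to that same trifluoromethyl unit. The two reactions are `CC[C:1]#[N+:9][CH2-:7].O=C(C(F)(F)F)[C:6]1=[CH:3]CCC1>>CC[C:1]1=[N:9][CH2:7][C@H:3]2CCC[C@@:6]12C(=O)C(F)(F)F` and `CC[C:1]#[N+:9][CH2-:7].FC(F)(F)[C:6]1=[CH:3]CCC1>>CC[C:1]1=[N:9][CH2:7][C@H:3]2CCC[C@@:6]12C(F)(F)F`. Two bonds form, C1-C6 and C7-C3, C6-C3 drops to a single bond, and C1-N9 drops from a triple to a double bond. The change therefore stands directly on a reacting atom, C6, and next to the other alkene atom, C3.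

The forecaster reasoned that nucleophilic C7 would attack C3. It reasoned that the carbonyl of the trifluoroacetyl group would pull the empty orbital of the alkene down and would take up the charge at C6. The forecaster thought that the trifluoromethyl group would withdraw only inductively and should offer no such conjugation. The forecaster concluded that the trifluoroacetyl member would have the lower barrier, and that the gap would rest on conjugation.

Unless the sentence names something else, read every energy as electronic energy at ωB97M-V/def2-TZVP on geometries from B3LYP-D3(BJ)/def2-SVP in the gas phase and every barrier as measured from the separated molecules. The blind forecast that the trifluoroacetyl member would have the lower barrier holds: the barrier in electronic energy above the separated molecules at ωB97M-V/def2-TZVP//B3LYP-D3(BJ)/def2-SVP in the gas phase for the trifluoroacetyl member, -3.5 kcal/mol, is lower than that for the trifluoromethyl member, 2.2 kcal/mol. On the size of the gap, the blind forecast of 8.0 kcal/mol for the gap by which the trifluoroacetyl member would lie below the other, both barriers taken in electronic energy above the separated molecules at ωB97M-V/def2-TZVP//B3LYP-D3(BJ)/def2-SVP in the gas phase, came out 2.3 kcal/mol too large. Going from the trifluoromethyl member to the trifluoroacetyl member, the barrier in electronic energy above the separated molecules at ωB97M-V/def2-TZVP//B3LYP-D3(BJ)/def2-SVP in the gas phase of the trifluoroacetyl member lies 5.7 kcal/mol below that of the trifluoromethyl member.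

Now the two transition states. By bond order is meant the Wiberg bond order in the IAO basis, at B3LYP-D3(BJ)/def2-SVP. The bond that ends on the carbon carrying the changed group is C1-C6. For its distance, C1-C6 at the transition state of the trifluoromethyl member, 2.47 Å, is shorter than that bond at the transition state of the trifluoroacetyl member, 2.65 Å. In bond order, the share of its change in bond order that C1-C6 has made at the transition state of the trifluoromethyl member, 19%, is larger than that at the transition state of the trifluoroacetyl member, 8%.

The neighbouring atom C3 brings in C7-C3. For this bond, C7-C3 at the transition state of the trifluoromethyl member, 2.54 Å, is longer than that bond at the transition state of the trifluoroacetyl member, 2.41 Å. Its bond order gives the second comparison: the share of its change in bond order that C7-C3 has made at the transition state of the trifluoromethyl member, 22%, and that at the transition state of the trifluoroacetyl member, 23%, are about the same.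

Within each member, the two bonds can be set side by side: C7-C3 and C1-C6 are about equally far along at the transition state of the trifluoromethyl member, whereas at the transition state of the trifluoroacetyl member, C1-C6 is less advanced than C7-C3. On the position along the path, the transition state is early in both members.

The step ends in `CCC1=NC[C@H]2CCC[C@@]12C(=O)C(F)(F)F` for the trifluoroacetyl member and in `CCC1=NC[C@H]2CCC[C@@]12C(F)(F)F` for the trifluoromethyl member. For these two products, the reaction energy in electronic energy between the separate, relaxed molecules of the two sides at ωB97M-V/def2-TZVP//B3LYP-D3(BJ)/def2-SVP in the gas phase for the trifluoroacetyl member, -75.3 kcal/mol, is higher than that for the trifluoromethyl member, -80.7 kcal/mol. The geometries also have barriers of their own to compare: the barrier in electronic energy above the separated molecules at B3LYP-D3(BJ)/def2-SVP in the gas phase for the trifluoroacetyl member, -8.5 kcal/mol, is lower than that for the trifluoromethyl member, -1.6 kcal/mol.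

And the bond lengths at the transition state, how do they go with the barrier?

In this pair the lower barrier in electronic energy above the separated molecules at ωB97M-V/def2-TZVP//B3LYP-D3(BJ)/def2-SVP in the gas phase goes with the longer C1-C6 distance at the transition state.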